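In `FC(F)[C:5]#[N+:7][S-:4].CO/[CH:8]=[CH:9]/C=O>>CO[C@H:8]1[C:5](C(F)F)=[N:7][S:4][C@@H:9]1C=O`, the bonds to be made are C5-C8 and S4-C9, and no bond is broken outright. The step drawn here, read from left to right, is a 1,3-dipolar cycloaddition of a nitrile sulfide to an alkene. The nitrile sulfide carries a difluoromethyl group on C5, which is joined to N7 by a triple bond; N7 bears a formal positive charge, and S4, the terminal atom bonded to N7, bears a formal negative charge. Its partner is an open-chain unsaturated aldehyde. In this molecule, C8 bears a methoxy group and one hydrogen, C9 bears a formyl group and one hydrogen, and the methoxy and formyl groups are drawn trans across the C8-C9 double bond. The right side holds a single uncharged molecule, built on a five-membered ring of C5, N7, S4, C9 and C8. C5-N7 drops to a double bond, and C8-C9 drops to a single bond. S4, terminal in the nitrile sulfide, now has N7 and C9 as its two neighbours. C8 and C9 are both stereocentres in the product, each drawn with a defined configuration. By reaction energy is meant the difference between the separate, relaxed molecules of the two sides; the energies are electronic, in the gas phase; both levels are run on one set of geometries, from B3LYP-D3(BJ)/def2-SVP. At B3LYP-D3(BJ)/def2-SVP this step's reaction energy is -39.4 kcal/mol; at B3LYP-D3(BJ)/def2-TZVP it is -35.1 kcal/mol: the reaction energy shifts by +4.3 kcal/mol. Within the class, over 792 counted steps, the shift has its median at +3.6 kcal/mol; +2.7 kcal/mol to +4.7 kcal/mol holds eight of ten; this step, one of those counted, lies inside that span. On a further step of the class, add 3.6 kcal/mol to the value at B3LYP-D3(BJ)/def2-SVP, and the result estimates that step's reaction energy at B3LYP-D3(BJ)/def2-TZVP, allowing 1.1 kcal/mol, as far as that span reaches from the median; it is the shift's spread that the margin measures: how near either level comes to the true value is another matter. Worked on this step, -39.4 kcal/mol plus 3.6 kcal/mol makes -35.8 kcal/mol; the value computed at B3LYP-D3(BJ)/def2-TZVP is -35.1 kcal/mol; the two values lie 0.7 kcal/mol apart, inside the margin. B3LYP-D3(BJ)/def2-TZVP puts this step's reaction energy too high: on the same geometries ωB97M-V/def2-TZVP gives -48.1 kcal/mol.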